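Question: follow the reaction `Fc1cccc([N:7]=[N+:5]=[N-:8])c1.FC(F)(F)C[C:1]#[CH:9]>>Fc1cccc(-[n:7]2[n:5][n:8][cH:9][c:1]2CC(F)(F)F)c1` along its path, and state where the transition state lies and how high the barrier is.

Answer: In the azide `[N-:8]=[N+:5]=[N:7]c1cccc(F)c1`, N7 carries the aromatic ring, and that ring holds a fluorine meta to N7. N5 is the central nitrogen and bears the formal positive charge, while N8 is the terminal nitrogen and bears the formal negative charge. In the alkyne `[CH:9]#[C:1]CC(F)(F)F`, C1 carries a methylene group, and that methylene carries the trifluoromethyl group. C9 is the terminal alkyne carbon and carries one hydrogen. C1 and C9 share a triple bond as drawn.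

The product `Fc1cccc(-[n:7]2[n:5][n:8][cH:9][c:1]2CC(F)(F)F)c1` holds a five-membered ring of three nitrogens and two carbons. Going round that ring, the atoms are N7, N5, N8, C9 and C1. The aromatic ring stays on N7, the methylene group stays on C1, and C9 keeps its hydrogen. N7 and C1 are neighbours in the ring, each with its substituent. Two new bonds are drawn: N7-C1 forms and N8-C9 forms. The pairing drawn puts the nitrogen with the aromatic ring on the carbon with the methylene group, and the terminal nitrogen on the terminal carbon.

As drawn, from left to right, this step is a 1,3-dipolar cycloaddition of an azide to an alkyne. The path has a single stage. For the numbers, what follows is electronic energy at B3LYP-D3(BJ)/def2-SVP in the gas phase, with each barrier counted from the complex of the two partners, wherever nothing else is named. For the bonds, bond orders are Wiberg bond orders in the IAO basis.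

Where does the transition state lie? The transition state is reached at 30% of the stretch of the path in which the bonds change. The bonds to look at there are N7-C1 and N8-C9. At 30% of the stretch of the path in which the bonds change, the electronic energy at B3LYP-D3(BJ)/def2-SVP in the gas phase is 20.1 kcal/mol above the complex of the two partners, with N7-C1 at 2.25 Å (bond order 0.25), N8-C9 at 2.09 Å (0.34).

How high is the barrier? The calculation gives a 20.1 kcal/mol barrier at B3LYP-D3(BJ)/def2-SVP in the gas phase, in electronic energy, above the complex of the two partners. Beside it, a second computed value is a 24.8 kcal/mol barrier at ωB97M-V/def2-TZVP//B3LYP-D3(BJ)/def2-SVP in the gas phase, in electronic energy, above the complex of the two partners.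

How far have the forming bonds come at the transition state? At the transition state the two forming bonds stand, on average, at 23% of their change in bond order; under 40% counts as early and over 60% as late, so it is early; the per cent of the stretch measures something else, the place on the way.

The next look goes to N7-C1 and N8-C9. At 100% of the stretch of the path in which the bonds change, the electronic energy at B3LYP-D3(BJ)/def2-SVP in the gas phase is 46.1 kcal/mol below the complex of the two partners, with N7-C1 at 1.46 Å (bond order 1.15), N8-C9 at 1.38 Å (1.29). The point at 100% of that stretch is not the path's end: its energy stands 17.3 kcal/mol above the minimum at the product end of the path. The whole path has a -63.4 kcal/mol reaction energy at B3LYP-D3(BJ)/def2-SVP in the gas phase, in electronic energy, between the minima at the two ends of the path.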